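Reacting atoms and what sits on them, as drawn: `[CH2:7]=[S+:5][O-:2].COC(=O)[C:3]#[C:9]c1ccccc1>>COC(=O)[C:3]1=[C:9](c2ccccc2)[O:2][S:5][CH2:7]1`. As drawn, from left to right, this step is a 1,3-dipolar cycloaddition of a sulfine (a thiocarbonyl oxide) to an alkyne.

In the sulfine, C7 is a methylene end with two hydrogens, double-bonded to S5. S5 carries the positive formal charge and is joined to O2, which carries the negative one. The alkyne is unsymmetrical: C3-C9 is the triple bond, C3 bears the methyl ester group through its carbonyl carbon, and C9 bears a phenyl ring. Neither C3 nor C9 has a hydrogen on either side of the arrow. The product is one neutral molecule that holds every atom of both reactants, with no formal charges left. Its core is a five-membered ring of three carbons, one oxygen and one sulfur, and the ring runs C3, C9, O2, S5, C7 and back to C3. Two bonds form. C7-C3 is new and joins the methylene carbon to the alkyne carbon that bears the ester. O2-C9 is new too and joins the oxygen to the carbon that bears the phenyl ring. C7-S5 drops to a single bond, and C7 is now a ring methylene between S5 and C3. C3-C9 is drawn as a double bond on the product side, with the ester group and C7 on C3, and the phenyl ring and O2 on C9. S5 has two single bonds in the product, one to C7 and one to O2.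

Both levels are run on one set of geometries, from B3LYP-D3(BJ)/def2-SVP; each reaction energy is taken between the separate, relaxed molecules of the two sides; the energies are electronic, in the gas phase. This step's reaction energy is -70.1 kcal/mol at B3LYP-D3(BJ)/def2-SVP and -56.6 kcal/mol at ωB97M-V/def2-TZVP, a shift of +13.5 kcal/mol. In this class, with 679 steps counted, the shift has its median at +11.6 kcal/mol; +9.0 kcal/mol to +13.7 kcal/mol holds eight of ten; among those counted, this step lies inside that span. For a further step of this class, add 11.6 kcal/mol to the value at B3LYP-D3(BJ)/def2-SVP, and the result estimates its reaction energy at ωB97M-V/def2-TZVP, allowing 2.6 kcal/mol, as far as that span reaches from the median; it is the shift's spread that the margin measures: how near either level comes to the true value is another matter. This step by the rule: -70.1 kcal/mol plus 11.6 kcal/mol comes to -58.5 kcal/mol; at ωB97M-V/def2-TZVP the calculation gives -56.6 kcal/mol; 1.9 kcal/mol apart, inside the margin.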